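Start with the alkene `C[C:7]([N+](=O)[O-])=[CH2:6]`: C7 carries a nitro group and a methyl group, and C6 is a bare methylene end. In the azide `Clc1cccc([N:5]=[N+:2]=[N-:4])c1`, N5 bears a phenyl ring with a chlorine meta to the azide, N2 stands at the centre of the chain with a formal positive charge, and N4 is the terminal nitrogen with a formal negative charge. The reaction joins the two molecules as `Clc1cccc([N:5]=[N+:2]=[N-:4])c1.C[C:7]([N+](=O)[O-])=[CH2:6]>>C[C@:7]1([N+](=O)[O-])[N:5](c2cccc(Cl)c2)[N:2]=[N:4][CH2:6]1`.

As drawn, from left to right, this step is a 1,3-dipolar cycloaddition of an azide to an alkene.

N5-C7 and N4-C6 are the new bonds, and C7-C6 and N5-N2 each drop to a single bond. The product ring has five members: N5, N2, N4, C6 and C7. The nitro and methyl groups stay on C7, and the aryl ring stays on N5.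

The forecaster reasoned that the nitro group on C7 would lower the empty orbital of the alkene. That activation should bring the barrier beneath that of an unactivated alkene. The forecaster argued that considerable bond reorganization would still be needed, with both partners keeping closed shells. The forecaster reasoned that trading two pi bonds for two sigma bonds would make the step exothermic on the electronic surface.

What follows is electronic energy at ωB97M-V/def2-TZVP on geometries from B3LYP-D3(BJ)/def2-SVP in the gas phase wherever nothing else is named, with each barrier counted from the separated molecules.

The saddle point stands at a 17.7 kcal/mol barrier in electronic energy above the separated molecules at ωB97M-V/def2-TZVP//B3LYP-D3(BJ)/def2-SVP in the gas phase. The blind forecast of 18.0 kcal/mol for the barrier in electronic energy above the separated molecules at ωB97M-V/def2-TZVP//B3LYP-D3(BJ)/def2-SVP in the gas phase lies 0.3 kcal/mol over the calculated value and counts as a hit.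

The first correction yields an 18.7 kcal/mol barrier in electronic energy with zero-point energy above the separated molecules at ωB97M-V/def2-TZVP//B3LYP-D3(BJ)/def2-SVP in the gas phase. Next comes an 18.2 kcal/mol barrier in enthalpy above the separated molecules at ωB97M-V/def2-TZVP//B3LYP-D3(BJ)/def2-SVP in the gas phase. Going from electronic energy to enthalpy at B3LYP-D3(BJ)/def2-SVP in the gas phase moves the barrier, counted from the separated molecules, by 0.5 kcal/mol, which counts as about the same.

The following entry on the path through the kinds of energy is a 32.1 kcal/mol barrier in free energy (harmonic, 1 atm) above the separated molecules at ωB97M-V/def2-TZVP//B3LYP-D3(BJ)/def2-SVP in the gas phase. Going from electronic energy to free energy (harmonic, 1 atm) at B3LYP-D3(BJ)/def2-SVP in the gas phase raises the barrier, counted from the separated molecules, by 14.4 kcal/mol.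

The treatment of low modes after Grimme gives each vibration an entropy between that of a harmonic oscillator and that of a free rotor, closer to the rotor the softer the vibration, while zero-point energy and enthalpy stay harmonic. With that treatment, the calculation reaches a 32.8 kcal/mol barrier in free energy (low modes after Grimme, 1 atm) above the separated molecules at ωB97M-V/def2-TZVP//B3LYP-D3(BJ)/def2-SVP in the gas phase.

A change of standard state gives a 30.2 kcal/mol barrier in free energy (harmonic, 1 M) above the separated molecules at ωB97M-V/def2-TZVP//B3LYP-D3(BJ)/def2-SVP in the gas phase. The Grimme treatment at that standard state gives a 30.9 kcal/mol barrier in free energy (low modes after Grimme, 1 M) above the separated molecules at ωB97M-V/def2-TZVP//B3LYP-D3(BJ)/def2-SVP in the gas phase.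

The step leads on to the triazoline product. The path closes with a reaction energy in electronic energy between the minima at the two ends of the path at ωB97M-V/def2-TZVP//B3LYP-D3(BJ)/def2-SVP in the gas phase that comes to -22.6 kcal/mol. The geometry method has a reaction energy in electronic energy between the minima at the two ends of the path at B3LYP-D3(BJ)/def2-SVP in the gas phase that comes to -17.0 kcal/mol. The calculation also holds a reaction energy in electronic energy between the separate, relaxed molecules of the two sides at ωB97M-V/def2-TZVP//B3LYP-D3(BJ)/def2-SVP in the gas phase that comes to -29.7 kcal/mol. The blind forecast of -30.0 kcal/mol for the reaction energy in electronic energy between the separate, relaxed molecules of the two sides at ωB97M-V/def2-TZVP//B3LYP-D3(BJ)/def2-SVP in the gas phase lies 0.3 kcal/mol under the calculated value and counts as a hit.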